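In `C/[N+:6]([O-:4])=[CH:3]/C1CC1` the nitrogen N6 carries a methyl group and the oxygen O4, and its double bond runs to C3, which bears a cyclopropyl group. In `C/[CH:1]=[CH:9]\[N+](=O)[O-]` the double bond joins C1, which bears a methyl group, to C9, which bears the nitro group. The reaction as drawn is `C/[N+:6]([O-:4])=[CH:3]/C1CC1.C/[CH:1]=[CH:9]\[N+](=O)[O-]>>C[N:6]1[O:4][C@@H:9]([N+](=O)[O-])[C@@H:1](C)[C@@H:3]1C1CC1`. The step drawn here, read from left to right, is a 1,3-dipolar cycloaddition of a nitrone to an alkene. Two bonds form, C3-C1 and O4-C9, while C3-N6 and C1-C9 each drop to a single bond. The drawn product holds a five-membered ring of N6, O4, C9, C1 and C3.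

At the saddle point the reacting atoms form a ring of five atoms, and the shape is endo, with the nitro group as the reference group. This saddle point and the minima on both sides were optimised at B3LYP-D3(BJ)/def2-SVP in the gas phase; each further level is a single point on those structures. Two questions are open here. How high is the barrier, and how far does the number differ from one level to another?

In what follows, energies are given in electronic energy at B3LYP-D3(BJ)/def2-SVP in the gas phase and a barrier is counted from the separated molecules, unless something else is named. At the geometry's own level, the calculation gives a barrier of 5.8 kcal/mol in electronic energy above the separated molecules at B3LYP-D3(BJ)/def2-SVP in the gas phase. Across the step as a whole it has a reaction energy that comes to -34.2 kcal/mol in electronic energy between the separate, relaxed molecules of the two sides at B3LYP-D3(BJ)/def2-SVP in the gas phase.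

The first comparison keeps the basis set and exchanges the functional. The saddle point now comes out with a barrier of 6.9 kcal/mol in electronic energy above the separated molecules at ωB97X-D/def2-SVP//B3LYP-D3(BJ)/def2-SVP in the gas phase. For the two sides of the step, the result is a reaction energy that comes to -41.9 kcal/mol in electronic energy between the separate, relaxed molecules of the two sides at ωB97X-D/def2-SVP//B3LYP-D3(BJ)/def2-SVP in the gas phase. Measured against the starting level, going from B3LYP-D3(BJ)/def2-SVP to ωB97X-D/def2-SVP//B3LYP-D3(BJ)/def2-SVP, in electronic energy in the gas phase, raises the barrier, counted from the separated molecules, by 1.1 kcal/mol.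

What happens when this functional is kept and the basis set is exchanged? One further basis set yields a barrier of 13.6 kcal/mol in electronic energy above the separated molecules at ωB97X-D/def2-TZVP//B3LYP-D3(BJ)/def2-SVP in the gas phase, along with a reaction energy that comes to -34.0 kcal/mol in electronic energy between the separate, relaxed molecules of the two sides at ωB97X-D/def2-TZVP//B3LYP-D3(BJ)/def2-SVP in the gas phase. Here going from B3LYP-D3(BJ)/def2-SVP to ωB97X-D/def2-TZVP//B3LYP-D3(BJ)/def2-SVP, in electronic energy in the gas phase, raises the barrier, counted from the separated molecules, by 7.8 kcal/mol.

A third basis set with the same functional brings a barrier of 11.0 kcal/mol in electronic energy above the separated molecules at ωB97X-D/6-311+G(d,p)//B3LYP-D3(BJ)/def2-SVP in the gas phase. Its counterpart for the whole step is a reaction energy that comes to -36.1 kcal/mol in electronic energy between the separate, relaxed molecules of the two sides at ωB97X-D/6-311+G(d,p)//B3LYP-D3(BJ)/def2-SVP in the gas phase. For this pair of levels, going from B3LYP-D3(BJ)/def2-SVP to ωB97X-D/6-311+G(d,p)//B3LYP-D3(BJ)/def2-SVP, in electronic energy in the gas phase, raises the barrier, counted from the separated molecules, by 5.2 kcal/mol.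

One level remains, with a different functional and a different basis set again. On the same structures the calculation arrives at a barrier of 15.2 kcal/mol in electronic energy above the separated molecules at B3LYP/6-31G(d)//B3LYP-D3(BJ)/def2-SVP in the gas phase. The two sides of the step are separated by a reaction energy that comes to -25.1 kcal/mol in electronic energy between the separate, relaxed molecules of the two sides at B3LYP/6-31G(d)//B3LYP-D3(BJ)/def2-SVP in the gas phase. Finally, going from B3LYP-D3(BJ)/def2-SVP to B3LYP/6-31G(d)//B3LYP-D3(BJ)/def2-SVP, in electronic energy in the gas phase, raises the barrier, counted from the separated molecules, by 9.4 kcal/mol.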